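`COC(=O)[C:7]#[N+:9][S-:8].CC(=O)O[C:5]1=[CH:4]CCC1`

Bonds to make: C7-C4 and S8-C5, in `COC(=O)[C:7]#[N+:9][S-:8].CC(=O)O[C:5]1=[CH:4]CCC1>>COC(=O)[C:7]1=[N:9][S:8][C@:5]2(OC(C)=O)CCC[C@H:4]12`. The step drawn here, read from left to right, is a 1,3-dipolar cycloaddition of a nitrile sulfide to an alkene.

The three-atom unit on the left runs C7, N9, S8: C7 is triple-bonded to N9, N9 carries the formal plus charge, and S8 is the terminal atom with the formal minus charge. C7 also carries a methyl ester group through its carbonyl carbon and has no hydrogen. The other molecule is cyclopentenyl acetate, a five-membered carbocycle with one ring double bond, C4-C5. C5 carries the acetate through its oxygen, with a ring methylene as its third neighbour; C4 carries one hydrogen and a ring methylene. The pairing as drawn puts the ester-bearing end C7 onto the hydrogen-bearing alkene carbon C4, and the sulfur end S8 onto the acetoxy-bearing carbon C5. No bond is drawn as breaking outright. C4-C5 drops to a single bond. C7-N9 is drawn triple on the left and double on the right, and the formal charges on N9 and S8 are gone on the product side. The product is one neutral bicycle: two five-membered rings sharing one edge. That shared edge is C4-C5. The new ring runs from C7 through N9 to S8, on to C5 and C4, and back to C7. C5 now has four non-hydrogen neighbours: S8, C4, the acetate oxygen and a ring methylene. C4 has C7, C5, a ring methylene and its hydrogen, and the product's SMILES marks both C4 and C5 as stereocentres.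

By reaction energy is meant the difference between the separate, relaxed molecules of the two sides; the comparison is of electronic energies in the gas phase; the two levels differ in how the energy is computed, not in the structures: the geometries are those of B3LYP-D3(BJ)/def2-SVP. From B3LYP-D3(BJ)/def2-SVP to B3LYP-D3(BJ)/def2-TZVP this step's reaction energy goes from -53.3 kcal/mol to -50.2 kcal/mol; the shift is +3.1 kcal/mol. Among the 792 steps counted for this class, the median shift is +3.6 kcal/mol, with eight of ten between +2.7 kcal/mol and +4.7 kcal/mol; among those counted, this step lies inside that span. On a further step of the class, its reaction energy at B3LYP-D3(BJ)/def2-SVP plus 3.6 kcal/mol stands for the one at B3LYP-D3(BJ)/def2-TZVP, allowing 1.1 kcal/mol (how far that span reaches from its median); the margin is on the shift between the two levels alone, not on how accurate either level is. This step by the rule: -53.3 kcal/mol plus 3.6 kcal/mol comes to -49.7 kcal/mol; the calculation at B3LYP-D3(BJ)/def2-TZVP has -50.2 kcal/mol, a gap of 0.5 kcal/mol, inside the margin. For steps of this kind the more reliable ωB97M-V/def2-TZVP puts the reaction energy about 11 kcal/mol lower than B3LYP-D3(BJ)/def2-TZVP does, which would make it about -61 kcal/mol for this step.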